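We begin at the reactant end of the path, with two separate molecules on the board and every bond still as drawn. Here is the step as a whole, labels included: `Fc1ccc([N:1]=[N+:5]=[N-:8])cc1.FC(F)(F)OC[C:7]#[CH:4]>>Fc1ccc(-[n:1]2[n:5][n:8][cH:4][c:7]2COC(F)(F)F)cc1`. As drawn, from left to right, this step is a 1,3-dipolar cycloaddition of an azide to an alkyne.

Let us read the left side slowly. In the azide N1 carries the fluorinated benzene ring and opens the chain N1, N5, N8, with a formal positive charge on N5 and a formal negative charge on N8. In the alkyne C7 and C4 share a triple bond. C4 carries a hydrogen, and C7 carries a methylene group that leads through an oxygen to the trifluoromethyl group.

Now we look across the arrow. Two bonds form, N1-C7 and N8-C4, and each joins an end of the nitrogen chain to an end of the triple bond. The right side shows a five-membered ring of three nitrogens and two carbons. On that ring the benzene ring stands on N1 and the side chain on the neighbouring C7, while C4 keeps its hydrogen. N5 now sits between N1 and N8 inside the ring.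

Two conventions go up in the corner of the board. Unless the sentence names something else, read every energy as electronic energy at B3LYP-D3(BJ)/def2-SVP in the gas phase and every barrier as measured from the complex of the two partners. The bond orders are of Wiberg's kind, in the IAO basis and the charges are IAO charges.

With those in place, we walk the path from the reactant end. Where does the transition state lie? The transition state is reached at 30% of the stretch of the path in which the bonds change. Our eyes go to N1-C7 and N8-C4 at that spot: once 30% of the stretch of the path in which the bonds change lies behind, the electronic energy at B3LYP-D3(BJ)/def2-SVP in the gas phase has come to 19.4 kcal/mol above the complex of the two partners; N1-C7 measures 2.26 Å (bond order 0.25), N8-C4 measures 2.08 Å (0.34).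

How high is the barrier? The calculation gives a 19.4 kcal/mol barrier in electronic energy above the complex of the two partners at B3LYP-D3(BJ)/def2-SVP in the gas phase. Right beside it stands a 23.7 kcal/mol barrier in electronic energy above the complex of the two partners at ωB97M-V/def2-TZVP//B3LYP-D3(BJ)/def2-SVP in the gas phase.

And how far have the bond changes come at that saddle point? Judged by how far the bond changes have come at the transition state, 23% on average (under 40% early, over 60% late), the transition state is early; the per cent of the stretch says where it lies on the way, which is another measure. The path has a single stage.

We stay with N1-C7 and N8-C4 for one more point on the path: once 75% of the stretch of the path in which the bonds change lies behind, the electronic energy at B3LYP-D3(BJ)/def2-SVP in the gas phase has come to 18.6 kcal/mol below the complex of the two partners; N1-C7 measures 1.80 Å (bond order 0.84), N8-C4 measures 1.51 Å (1.08). The point at 75% of that stretch is not the path's end: its energy stands 45.5 kcal/mol above the minimum at the product end of the path. The calculation assigns the step as drawn a -64.1 kcal/mol reaction energy in electronic energy between the minima at the two ends of the path at B3LYP-D3(BJ)/def2-SVP in the gas phase.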